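How does the step `N#C[C:4]1=[C:6](Cl)[C@H:2]2O[C@@H:1]1[CH:5]=[CH:7]2>>N#C[C:4]#[C:6]Cl.o1[cH:2][cH:7][cH:5][cH:1]1` run, and how high is its barrier?

In the reactant, C4 bears the cyano group and C6 bears the chlorine, and C4-C6 is the ring double bond between them. C4 is bonded to C1, and C6 is bonded to C2. C1 and C2 are bridgeheads joined through the ring oxygen, and each of them carries one hydrogen. C1 is also bonded to C5 and C2 to C7, and C7-C5 is the second double bond of the bicycle, with one hydrogen on each of its carbons. As drawn, from left to right, this step is a retro-Diels-Alder loss of an alkyne from a 7-oxanorbornadiene to a furan. The two bonds that break are C2-C6 and C1-C4. On the right of the arrow stand the alkyne, with the cyano group on C4 and the chlorine on C6, and furan, whose ring holds C1, C2, C5, C7 and the oxygen.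

The forecaster reasoned that adducts of furan with activated alkynes were thermally labile, and it guessed the height of the barrier from that. It reasoned that the cyano group on C4 would polarise the alkyne. C1-C4 should then lengthen first, with C2-C6 lagging behind. The forecaster assumed that the forward cycloaddition of an activated alkyne to furan was early, so the transition state of the reverse step should lie late. A single passage with no intermediate or second stage was expected.

Unless something else is named, an energy here is an electronic energy at B3LYP-D3(BJ)/def2-SVP in the gas phase and a barrier is counted from the minimum at the reactant end of the path. The bond orders are of Wiberg's kind, in the IAO basis and the charges are IAO charges. Take C2-C6 and C1-C4 on the climb: once 52% of the stretch of the path in which the bonds change lies behind, the electronic energy at B3LYP-D3(BJ)/def2-SVP in the gas phase has come to 33.4 kcal/mol above the minimum at the reactant end of the path; C2-C6 measures 1.82 Å (bond order 0.62), C1-C4 measures 2.49 Å (0.27).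

Where does the transition state lie? 58% of the stretch of the path in which the bonds change lies before the transition state. The blind forecast that the transition state would be late holds: the two breaking bonds have made 62% of their change in bond order at the transition state, on average: by that measure (under 40% early, over 60% late) it is late; where it lies on the way, in per cent of the stretch, is another measure.

How high is the barrier? The calculation gives a barrier of 43.6 kcal/mol at ωB97M-V/def2-TZVP//B3LYP-D3(BJ)/def2-SVP in the gas phase, in electronic energy, above the minimum at the reactant end of the path. The path itself has a barrier of 33.9 kcal/mol at B3LYP-D3(BJ)/def2-SVP in the gas phase, in electronic energy, above the minimum at the reactant end of the path. The blind forecast of 29.0 kcal/mol for the barrier in electronic energy above the minimum at the reactant end of the path at B3LYP-D3(BJ)/def2-SVP in the gas phase turned out 4.9 kcal/mol too low.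

Do C1-C4 and C2-C6 change together or one after the other? The blind forecast that C1-C4 would change before C2-C6 along the path holds: along the path C2-C6 lags behind C1-C4. In numbers, C1-C4 is half changed at 34% of the stretch of the path in which the bonds change, and C2-C6 is half changed at 59% of that stretch. For the shape of the path, the blind forecast that the path would run in one stage holds: the path runs in one stage.

Now C2-C6 and C1-C4 once more: once 97% of the stretch of the path in which the bonds change lies behind, the electronic energy at B3LYP-D3(BJ)/def2-SVP in the gas phase has come to 22.9 kcal/mol above the minimum at the reactant end of the path; C2-C6 measures 2.53 Å (bond order 0.08), C1-C4 measures 2.82 Å (0.04).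

The point at 97% of that stretch is not the path's end: its energy stands 9.5 kcal/mol above the minimum at the product end of the path. The step as a whole has a reaction energy of 13.4 kcal/mol at B3LYP-D3(BJ)/def2-SVP in the gas phase, in electronic energy, between the minima at the two ends of the path.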